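Which bonds change in the step `[H]/N=[C:2](/N)[C:8](=O)[OH:5]>>O=[C:8]=[O:5].[H]/N=[CH:2]/N`, and what barrier does the calculation give for it? As drawn, C2 carries three groups: an imino group joined by a carbon-nitrogen double bond, an amino group joined by a single bond, and the carboxyl carbon C8. In the reactant C2 bears no hydrogen. C8 carries a carbonyl oxygen, the hydroxyl oxygen O5 and C2, while O5 carries H5, the hydrogen of the carboxylic acid group. Neither nitrogen is bonded to C8, and each stands two bonds away from it, on the far side of C2. The imino nitrogen bears one hydrogen of its own and the amino nitrogen bears two.

A class means here the same pattern of bonds that form, break or change their order, between the same elements; its members are steps of two public data sets, computed anew.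

The reactant is one neutral molecule, a carboxylic acid whose carboxyl carbon is attached to the central carbon of an amidine. The step splits it into two neutral molecules, carbon dioxide and formamidine, with no formal charge on either side. Four bonds change in this single step. The C8-C2 bond breaks, and this is the bond that parts the two product molecules. The O5-H5 bond breaks and the C2-H5 bond forms, so H5 passes from oxygen to carbon and C2 now bears a hydrogen in place of the carboxyl group. The C8-O5 bond rises to a double bond, and C8 now bears two doubly bonded oxygens and nothing else. The imino and amino groups stay on C2 as drawn. At the saddle point the reacting atoms C2, C8, O5 and H5 form a ring of four atoms.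

Geometries from B3LYP-D3(BJ)/def2-SVP; on them electronic energies in the gas phase, barriers from the minimum at the reactant end of the path. Between B3LYP/def2-SVP and B3LYP-D3(BJ)/def2-SVP this step's barrier moves by 0.0 kcal/mol: from 69.3 kcal/mol to 69.3 kcal/mol. Eight of ten of the 194 steps of its class computed alike show a move between -0.4 kcal/mol and +0.4 kcal/mol, with a median of 0.0 kcal/mol: this step lies inside that span. Between B3LYP/def2-SVP and B3LYP-D3(BJ)/def2-SVP the class's median move is small, 0.0 kcal/mol: on a next step of this class computed alike it is the allowance that counts: 0.4 kcal/mol around the barrier at B3LYP/def2-SVP with the median added, as in eight of ten or more of these steps. On this step itself 69.3 kcal/mol with the median added gives 69.3 kcal/mol, 0.0 kcal/mol from the 69.3 kcal/mol at B3LYP-D3(BJ)/def2-SVP: within that allowance; with nothing added the two barriers lie 0.0 kcal/mol apart; this step is one of the 194 steps counted.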